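The structures of `[CH:8]#[N+:5][CH2-:6].C/[CH:9]=[CH:3]\CC#N>>C[C@@H:9]1[CH:8]=[N:5][CH2:6][C@@H:3]1CC#N` carry their groups on the alkene side. In the three-atom chain, C8 bears one hydrogen, N5 holds the formal positive charge, and C6 is a methylene end with the formal negative charge. On the alkene, C9 bears a methyl group and C3 a methylene group that carries the cyano group. C8-C9 forms, C6-C3 forms, C8-N5 drops to a double bond, and C9-C3 drops to a single bond. The drawn product has a ring of five atoms: C9, C8, N5, C6 and C3.

The step drawn here, read from left to right, is a 1,3-dipolar cycloaddition of a nitrile ylide to an alkene.

How high is the barrier to this step, and how far does that number differ from level to level? What energy separates the two sides of the reaction, level by level?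

The saddle point and the minima on both sides were optimised at B3LYP-D3(BJ)/def2-SVP, and every other level named here is a single point on those geometries. Throughout this discussion, the level is B3LYP-D3(BJ)/def2-SVP in the gas phase, the energies are given in electronic energy and a barrier is counted from the separated molecules, unless something else is named. The calculation starts from a barrier of 5.0 kcal/mol in electronic energy above the separated molecules at B3LYP-D3(BJ)/def2-SVP in the gas phase.

What does a single point give when the basis set alone differs? That calculation yields a barrier of 6.9 kcal/mol in electronic energy above the separated molecules at B3LYP-D3(BJ)/def2-TZVP//B3LYP-D3(BJ)/def2-SVP in the gas phase. And when the name of the level carries no dispersion term? One such level has a barrier of 12.0 kcal/mol in electronic energy above the separated molecules at B3LYP/def2-SVP//B3LYP-D3(BJ)/def2-SVP in the gas phase. The other has a barrier of 10.6 kcal/mol in electronic energy above the separated molecules at B3LYP/6-31G(d)//B3LYP-D3(BJ)/def2-SVP in the gas phase. Two levels built on another family of functionals remain. The first of them yields a barrier of 7.2 kcal/mol in electronic energy above the separated molecules at ωB97X-D/def2-SVP//B3LYP-D3(BJ)/def2-SVP in the gas phase. The second yields a barrier of 7.8 kcal/mol in electronic energy above the separated molecules at ωB97M-V/def2-TZVP//B3LYP-D3(BJ)/def2-SVP in the gas phase.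

Now the energy between the two sides, in the same order of levels. The optimisation level has a reaction energy of -70.3 kcal/mol in electronic energy between the separate, relaxed molecules of the two sides at B3LYP-D3(BJ)/def2-SVP in the gas phase. The single points begin with a reaction energy of -65.6 kcal/mol in electronic energy between the separate, relaxed molecules of the two sides at B3LYP-D3(BJ)/def2-TZVP//B3LYP-D3(BJ)/def2-SVP in the gas phase. Next comes a reaction energy of -63.1 kcal/mol in electronic energy between the separate, relaxed molecules of the two sides at B3LYP/def2-SVP//B3LYP-D3(BJ)/def2-SVP in the gas phase. After it stands a reaction energy of -66.8 kcal/mol in electronic energy between the separate, relaxed molecules of the two sides at B3LYP/6-31G(d)//B3LYP-D3(BJ)/def2-SVP in the gas phase. The series goes on with a reaction energy of -79.4 kcal/mol in electronic energy between the separate, relaxed molecules of the two sides at ωB97X-D/def2-SVP//B3LYP-D3(BJ)/def2-SVP in the gas phase. It closes with a reaction energy of -76.6 kcal/mol in electronic energy between the separate, relaxed molecules of the two sides at ωB97M-V/def2-TZVP//B3LYP-D3(BJ)/def2-SVP in the gas phase.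

Each barrier can now be set against the one at the level of the geometry, again level by level. For the change of basis set, in electronic energy in the gas phase, the change from B3LYP-D3(BJ)/def2-SVP to B3LYP-D3(BJ)/def2-TZVP//B3LYP-D3(BJ)/def2-SVP raises the barrier, counted from the separated molecules, by 1.9 kcal/mol. The next two levels stand in the order used above. For the first of them, in electronic energy in the gas phase, the change from B3LYP-D3(BJ)/def2-SVP to B3LYP/def2-SVP//B3LYP-D3(BJ)/def2-SVP raises the barrier, counted from the separated molecules, by 7.0 kcal/mol. For the second of these, in electronic energy in the gas phase, the change from B3LYP-D3(BJ)/def2-SVP to B3LYP/6-31G(d)//B3LYP-D3(BJ)/def2-SVP raises the barrier, counted from the separated molecules, by 5.6 kcal/mol. The other family of functionals comes next, and here in electronic energy in the gas phase, the change from B3LYP-D3(BJ)/def2-SVP to ωB97X-D/def2-SVP//B3LYP-D3(BJ)/def2-SVP raises the barrier, counted from the separated molecules, by 2.2 kcal/mol. Finally, in electronic energy in the gas phase, the change from B3LYP-D3(BJ)/def2-SVP to ωB97M-V/def2-TZVP//B3LYP-D3(BJ)/def2-SVP raises the barrier, counted from the separated molecules, by 2.8 kcal/mol.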